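The forecaster thought the aldehyde would be a reluctant partner. The step as drawn is `C/[CH:5]=[CH:2]/[CH:6]=[CH:7]/Cl.Fc1c(F)c(F)c(C[CH:8]=[O:9])c(F)c1F>>C[C@H:5]1[CH:2]=[CH:6][C@@H:7](Cl)[O:9][C@@H:8]1Cc1c(F)c(F)c(F)c(F)c1F`. The step drawn here, read from left to right, is a hetero-Diels-Alder reaction of a diene with a heterodienophile. Partner A is `C/[CH:5]=[CH:2]/[CH:6]=[CH:7]/Cl`, which bears C2, C5, C6 and C7, and partner B is `[O:9]=[CH:8]Cc1c(F)c(F)c(F)c(F)c1F`, which bears C8 and O9.

Reading the drawing, two bonds form, C5-C8 and C7-O9, and a six-membered ring closes through C5, C2, C6, C7, O9 and C8. C2-C6 rises to a double bond, while C5-C2, C6-C7 and C8-O9 each drop to a single bond. C5 carries the methyl group, C7 carries the chlorine, and C8 carries a methylene linked to the pentafluorophenyl ring.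

The forecaster reasoned that the aldehyde had one source of activation, the pentafluorophenyl group one carbon away from C8. That group should make C8 somewhat more electrophilic, but it could not conjugate with it. The forecaster judged C5 to be the nucleophilic end of the diene, pushed by its methyl group and by the chlorine on C7, though it was probably mistaken about the methyl, which pushes electron density toward the far end, C7. It expected the pairing of C5 with C8 to lead the way, and it expected the carbon-oxygen bond to lag. It reasoned that an unactivated aldehyde should meet a simple diene only reluctantly, and that the barrier should reflect this. It expected C5-C8 to be the shorter of the two forming bonds at the transition state, and it expected C7-O9 to stand well beyond it. It reasoned that both bonds would be only partly formed at that point, and that the transition state would sit roughly midway along the path.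

For the calculation, here the level is ωB97M-V/def2-TZVP//B3LYP-D3(BJ)/def2-SVP in the gas phase, energies are told in electronic energy and a barrier is measured from the separated molecules, save where something else is named. The saddle point is exo, with a ring of six reacting atoms, and it has a single imaginary frequency of 544i cm-1. Its geometry has C5-C8 at 2.04 Å at the transition state. The forecast of 2.05 Å for C5-C8 proved 0.01 Å too long, which counts as a hit. The other new bond stands as C7-O9 at 2.01 Å. The forecast of 2.60 Å for C7-O9 proved 0.59 Å too long. The finished ring has C5-C8 at 1.54 Å at the product end of the path and C7-O9 at 1.37 Å.

How far has the bonding come at the saddle point? The bond orders are of Wiberg's kind, in the IAO basis and the charges are IAO charges, at B3LYP-D3(BJ)/def2-SVP. The structure has C5-C8 with a bond order of 0.48 at the transition state and C7-O9 with a bond order of 0.36. The four-carbon chain of partner A has C2-C6 with a bond order of 1.46, C5-C2 with a bond order of 1.36 and C6-C7 with a bond order of 1.39. The carbonyl group of partner B stands with C8-O9 with a bond order of 1.42. C5-C8 has made 49% of its change in bond order, and C7-O9 has made 34% of its change in bond order. On average the two forming bonds stand at 42% of their change in bond order, and the calculation assigns a synchronicity of 0.81 at the transition state. The blind forecast that the transition state would be central holds: this is a central transition state.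

The frontier orbitals come next, with the HOMO of partner A at -6.2 eV at B3LYP-D3(BJ)/def2-SVP and the LUMO of partner B at -1.2 eV at B3LYP-D3(BJ)/def2-SVP. The gap from the HOMO of partner A to the LUMO of partner B at B3LYP-D3(BJ)/def2-SVP, 5.0 eV, is smaller than the gap from the HOMO of partner B to the LUMO of partner A at B3LYP-D3(BJ)/def2-SVP, 6.2 eV. As for charge, partner A has given up 0.23 e of charge at the transition state, and partner B has taken up 0.23 e of charge at the transition state.

What does it cost to reach this structure? The electronic distortion energy of partner A at B3LYP-D3(BJ)/def2-SVP in the gas phase, 28.4 kcal/mol, is larger than that of partner B, 17.1 kcal/mol. Set against that stands an electronic interaction energy of -26.7 kcal/mol between the two distorted partners at the transition state at B3LYP-D3(BJ)/def2-SVP in the gas phase. The 28.4 kcal/mol of electronic energy to distort partner A, the 17.1 kcal/mol of electronic energy to distort partner B and the electronic interaction energy of -26.7 kcal/mol between them add up to the barrier of 18.8 kcal/mol in electronic energy above the separated molecules at B3LYP-D3(BJ)/def2-SVP in the gas phase. Over the whole step the calculation has a -32.1 kcal/mol reaction energy between the separate, relaxed molecules of the two sides, in electronic energy at ωB97M-V/def2-TZVP//B3LYP-D3(BJ)/def2-SVP in the gas phase. The climb to the transition state comes out as a 25.0 kcal/mol barrier above the separated molecules, in electronic energy at ωB97M-V/def2-TZVP//B3LYP-D3(BJ)/def2-SVP in the gas phase. The blind forecast of 29.0 kcal/mol for the barrier in electronic energy above the separated molecules at ωB97M-V/def2-TZVP//B3LYP-D3(BJ)/def2-SVP in the gas phase proved 4.0 kcal/mol too high.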